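The bonds that have to be made and broken in `CCc1cc[c:4]([O:3][C:5](OC)=[S:8])cc1>>CCc1cc[c:4]([S:8][C:5](OC)=[O:3])cc1` are C4-S8, which forms, and C4-O3, which breaks. As drawn, from left to right, this step is a 1,3 shift of an aryl group from oxygen to sulfur in O-aryl thiono compounds. The reactant is built on a benzene ring of six carbons. C4 is the ring carbon that bears O3, and the ring position opposite C4 carries an ethyl group. O3 links the ring to C5, the carbon of the thiono unit. Besides O3, C5 bears a methoxy group and S8, which is joined to it by a double bond and has no other neighbour. The atoms O3, C5 and S8 form a chain with C5 between them; the ring carbon C4 stands at the oxygen end of that chain, and S8 is the free atom at the other end. No atom carries a formal charge on either side of the arrow. In the product, C4 bears S8 in place of O3, and S8 links the ring to C5. C5-S8 drops to a single bond, and O3-C5 rises to a double bond, which leaves O3 bound to C5 alone. Geometries from B3LYP-D3(BJ)/def2-SVP; on them electronic energies in the gas phase, barriers from the reactant at its lowest located minimum. 44.5 kcal/mol at B3LYP-D3(BJ)/def2-SVP, 46.2 kcal/mol at ωB97M-V/def2-TZVP: this step's barrier moves by +1.7 kcal/mol between the two. The moves of 253 steps computed alike in its class have the median +1.6 kcal/mol; eight of ten of those steps lie between +1.0 kcal/mol and +2.2 kcal/mol: this step lies inside that span. For a next step computed alike, put the ωB97M-V/def2-TZVP barrier at the B3LYP-D3(BJ)/def2-SVP barrier plus the class's median, allowance 0.6 kcal/mol: in the class itself that held for eight of ten or more of the steps. This step's own barriers, 44.5 kcal/mol at B3LYP-D3(BJ)/def2-SVP and 46.2 kcal/mol at ωB97M-V/def2-TZVP, differ by 1.7 kcal/mol; the sum comes to 46.1 kcal/mol with the median, 0.1 kcal/mol away: within the allowance. The 253 steps counted do not include this step.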